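In `[CH:5]#[N+:3][CH2-:8].COC(=O)c1ccc([C:2]#[CH:9])cc1>>COC(=O)c1ccc([C:2]2=[CH:9][CH:5]=[N:3][CH2:8]2)cc1` the bonds that have to be made are C5-C9 and C8-C2, and the drawing breaks no bond outright. The step drawn here, read from left to right, is a 1,3-dipolar cycloaddition of a nitrile ylide to an alkyne. The ylide is a chain of three heavy atoms: C5 carries one hydrogen and is joined by a triple bond to N3, which bears a formal positive charge, and N3 is joined by a single bond to C8, a methylene end with a formal negative charge. The alkyne is terminal: C9 bears a hydrogen, whereas C2 bears a benzene ring, and that ring carries a methyl ester group at the para position. The labels fix the pairing of the ends. C5, the ylide carbon with one hydrogen, bonds to the hydrogen-bearing alkyne carbon C9, and the methylene carbon C8 bonds to C2, the alkyne carbon that holds the aryl group. The C9-C2 triple bond drops to a double bond, and the carbon-nitrogen triple bond at N3 likewise becomes a double bond. The product is an uncharged five-membered ring of C2, C9, C5, N3 and C8, in which C8 is a ring methylene between N3 and C2. The geometries come from B3LYP-D3(BJ)/def2-SVP; the barriers, electronic energies in the gas phase, count from the separated molecules. Between B3LYP/def2-SVP and B3LYP-D3(BJ)/def2-SVP this step's barrier moves by -5.7 kcal/mol: from 10.4 kcal/mol to 4.7 kcal/mol. Eight of ten of the 143 steps of its class computed alike show a move between -9.1 kcal/mol and -5.2 kcal/mol, with a median of -6.3 kcal/mol: this step lies inside that span. Add the class's median to a barrier at B3LYP/def2-SVP: in eight of ten or more of these steps the sum lay within 2.8 kcal/mol of the barrier at B3LYP-D3(BJ)/def2-SVP; on a next step of the class allow for as much. Left as it stands, this step's 10.4 kcal/mol at B3LYP/def2-SVP lies 5.7 kcal/mol from its barrier at B3LYP-D3(BJ)/def2-SVP; with the median added the sum reads 4.1 kcal/mol and misses by 0.6 kcal/mol: within the allowance. This step is one of the 143 steps counted.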